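As drawn, one reacting carbon has only nitrogen neighbours and the other is the carbon of methane: `OCNN=[C:4]=[NH:5].[CH4:6]>>OCN/N=[C:4](/[NH2:5])[CH3:6]`. In this step, as in every member of its class, a carbon-carbon bond forms, a hydrogen-nitrogen bond forms, a carbon-hydrogen bond breaks and a carbon-nitrogen double bond becomes a single bond; the members are steps that start from two molecules, all from a public data set and recomputed here. The class takes in which changing bonds share an atom and leaves out all else in a structure; in size the members go up to 10 non-hydrogen atoms. The carbodiimide `[NH:5]=[C:4]=NNCO` has C4 at its centre, joined by double bonds to two nitrogens and to no other atom. One of these is N5, a terminal nitrogen that bears a single hydrogen. The other carries no label; it is bonded to a further nitrogen, which bears one hydrogen and a hydroxymethyl group. Methane, `[CH4:6]`, offers C6 with its four hydrogens, and H6 is the hydrogen that reacts. The C6-H6 bond breaks, the N5-H6 bond forms at the terminal nitrogen, the C6-C4 bond forms at the central carbon, and C4-N5 drops to a single bond. At the saddle point the reacting atoms C4, N5, H6 and C6 form a ring of four atoms. The product `[CH3:6]/[C:4]([NH2:5])=N\NCO` has a methyl group at C4, built from C6 and its three remaining hydrogens, and an amino group at C4, built from N5 and its two hydrogens; the double bond of C4 now runs to the unlabelled nitrogen alone. Both barriers count from the separated molecules, at B3LYP-D3(BJ)/def2-SVP, with geometries and harmonic frequencies of that level, as ideal gases at 298.15 K and 1 atm each; in this class two molecules meet at the saddle point. Three terms lead from the electronic barrier to the free energy of activation: zero-point energy, thermal enthalpy, and minus the temperature times the entropy, each as a change. +7.8 kcal/mol: that is the correction of this step, whose barrier is 70.0 kcal/mol in electronic energy and 77.8 kcal/mol in free energy. By itself the entropy term is +10.3 kcal/mol: two molecules that moved freely are one unit at the saddle point, and that motion is now vibration. 75 of this class's steps give a median correction of +9.0 kcal/mol; their middle four fifths span +7.4 kcal/mol to +11.2 kcal/mol; the step told here lies inside that range. On a further step of the class add 9.0 kcal/mol to the electronic barrier and keep a margin of 2.2 kcal/mol: that held in at least four of five counted steps. On this step the rule predicts 79.0 kcal/mol, the calculation finds 77.8 kcal/mol, 1.2 kcal/mol away, inside the margin.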